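The question is this: for the step `CC(=O)OC[c:2]1[c:7]([O:1][CH2:5][CH:3]=[CH2:6])cc[cH:8][cH:9]1>>CC(=O)OC[C@:2]1([CH2:6][CH:3]=[CH2:5])[C:7](=[O:1])C=C[CH:8]=[CH:9]1`, how high is the barrier, how long are the two drawn bonds at the transition state, and where on the path does that transition state stand?

The forecaster could see the structures, the bonds that change, the level, the medium and what was asked; it could see no number of the calculation. The step drawn here, read from left to right, is a Claisen-type [3,3]-sigmatropic rearrangement of an allyl vinyl or allyl aryl ether, sulfide or amine.

On the left, O1 links the ring carbon C7 to the allyl group through C5, and C3 and C6 complete that group with their double bond. The neighbouring ring carbon C2 carries the acetoxymethyl group, and C9 lies on its other side in the ring. On the right, C2 has four carbon neighbours and no hydrogen, C7 is a carbonyl carbon, and the six-membered ring holds two carbon-carbon double bonds. C2-C6 forms and O1-C5 breaks. C7-O1 rises to a double bond, C5-C3 rises to a double bond and C3-C6 drops to a single bond. In the ring, C2-C7 and C9-C2 each drop to a single bond while C8-C9 rises to a double bond. The path asked about has a boat at its transition state, with the six atoms of the ring in which the bonds change lying roughly as in the boat form of cyclohexane.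

The forecaster reasoned that the ring would lose its aromatic stabilization on the way to this product. It argued that the substituent on C2 would leave no tautomerization open afterward, and that the transition state would pay for the loss with no later gain. The forecaster expected poorer orbital overlap in the boat than in the alternative. It concluded that both costs would enter the barrier. For the lengths, the forecaster thought that a concerted shift of this kind would leave the breaking bond to oxygen only partly stretched. It expected the forming carbon-carbon bond to be the longer and looser of the two. The forecaster judged the transition state central because bond breaking and bond making should both be partial and roughly balanced.

Now the energy of the climb. What follows is electronic energy with zero-point energy at ωB97X-D/def2-TZVP on geometries from B3LYP-D3(BJ)/def2-SVP in the gas phase, with each barrier counted from the minimum at the reactant end of the path, wherever nothing else is named. The calculation gives a barrier that comes to 41.6 kcal/mol in electronic energy with zero-point energy above the minimum at the reactant end of the path at ωB97X-D/def2-TZVP//B3LYP-D3(BJ)/def2-SVP in the gas phase. The blind forecast of 36.0 kcal/mol for the barrier in electronic energy with zero-point energy above the minimum at the reactant end of the path at ωB97X-D/def2-TZVP//B3LYP-D3(BJ)/def2-SVP in the gas phase proved 5.6 kcal/mol too low. The step as drawn carries a reaction energy of 9.0 kcal/mol in electronic energy with zero-point energy between the minima at the two ends of the path at ωB97X-D/def2-TZVP//B3LYP-D3(BJ)/def2-SVP in the gas phase.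

Next come the two drawn bonds. For the new bond the optimised structures place C2-C6 measuring 1.58 Å at the product end of the path beside C2-C6 measuring 2.35 Å at the transition state. The forecast of 2.25 Å for C2-C6 proved 0.10 Å too short, which counts as a hit. For the ether bond the path runs from O1-C5 measuring 1.44 Å at the reactant end of the path to O1-C5 measuring 2.31 Å at the transition state. The forecast of 2.05 Å for O1-C5 proved 0.26 Å too short.

The electrons come next. Bond orders are Wiberg bond orders in the IAO basis and charges are IAO charges, at B3LYP-D3(BJ)/def2-SVP. The two drawn bonds carry a bond order of 0.30 for C2-C6 at the transition state and a bond order of 0.21 for O1-C5. By bond order, the guess that the forming bond would be the looser of the two does not hold. The allyl carbons show a bond order of 1.56 for C5-C3 and a bond order of 1.42 for C3-C6. The bonds at C7 show a bond order of 1.48 for C7-O1 and a bond order of 1.14 for C2-C7. The two bonds outside the ring of six atoms carry a bond order of 1.27 for C9-C2 and a bond order of 1.57 for C8-C9. For the ether oxygen the calculation has a charge of -0.37 e on O1 at the reactant end of the path and a charge of -0.47 e on O1 at the transition state. The carbon that leaves it shows a charge of -0.04 e on C5 at the reactant end of the path and a charge of -0.17 e on C5 at the transition state. The ring end of the new bond shows a charge of -0.05 e on C2 at the reactant end of the path and a charge of -0.03 e on C2 at the transition state. Its allyl end shows a charge of -0.28 e on C6 at the reactant end of the path and a charge of -0.20 e on C6 at the transition state.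

How far have the two bonds come? C2-C6 has made 33% of its change in bond order. O1-C5 has made 78% of its change in bond order. Bond breaking and bond making are thus less balanced than the forecaster expected, with breaking ahead. Along the path the bonds change in one stage, and along the path C2-C6 lags behind O1-C5. The two forming and breaking bonds have made 55% of their change in bond order on average at the transition state. The blind forecast that the transition state would be central holds: the saddle point is central.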